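We begin with the ring in which the bonds change, and we put the reaction on the board beside it: `C1C[C:8](=[CH2:5])[C:3]1=[CH2:9].COC(OC)[CH:1]=[O:2]>>COC(OC)[C@H:1]1[CH2:9][C:3]2=[C:8](CC2)[CH2:5][O:2]1`. At the saddle point the reacting atoms form a ring of six: C9, C3, C8, C5, O2 and C1. Let us take the partners one at a time. On the left stands `[CH2:9]=[C:3]1CC[C:8]1=[CH2:5]`, a four-membered ring that carries two methylene ends, C5 on C8 and C9 on C3. Beside it stands `COC([CH:1]=[O:2])OC`, with the dimethoxymethyl group on C1, and C1 double-bonded to O2.

As drawn, from left to right, this step is a hetero-Diels-Alder reaction of a diene with a heterodienophile.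

Now we walk round the ring with the chalk. C9-C1 forms, and C5-O2 forms. C1-O2 drops to a single bond, C9-C3 drops to a single bond, C8-C5 drops to a single bond, and C3-C8 rises to a double bond. The product `COC(OC)[C@H:1]1[CH2:9][C:3]2=[C:8](CC2)[CH2:5][O:2]1` keeps the four-membered ring and gains a six-membered ring that holds O2, fused to it along C3-C8. This saddle point is the endo one, with dimethoxymethyl as the reference group.

We locate the saddle point and the minima on both sides at B3LYP-D3(BJ)/def2-SVP. Every other level enters as a single point on those geometries. Two questions are open. How high is the barrier at the level of the geometries, and how far does the number differ from one level to the next?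

The setting, unless another is named: electronic energy, B3LYP-D3(BJ)/def2-SVP, the gas phase, with a barrier measured from the separated molecules. For the climb to the saddle point, the calculation gives a 16.2 kcal/mol barrier at B3LYP-D3(BJ)/def2-SVP in the gas phase, in electronic energy, above the separated molecules. The step as a whole comes out with a reaction energy of -26.9 kcal/mol at B3LYP-D3(BJ)/def2-SVP in the gas phase, in electronic energy, between the separate, relaxed molecules of the two sides.

Let us change the basis set and write B3LYP-D3(BJ)/def2-TZVP on the board. What does the barrier come to here? This single point yields a 20.2 kcal/mol barrier at B3LYP-D3(BJ)/def2-TZVP//B3LYP-D3(BJ)/def2-SVP in the gas phase, in electronic energy, above the separated molecules. For the step as a whole we read a reaction energy of -19.0 kcal/mol at B3LYP-D3(BJ)/def2-TZVP//B3LYP-D3(BJ)/def2-SVP in the gas phase, in electronic energy, between the separate, relaxed molecules of the two sides. In electronic energy in the gas phase, the change from B3LYP-D3(BJ)/def2-SVP to B3LYP-D3(BJ)/def2-TZVP//B3LYP-D3(BJ)/def2-SVP raises the barrier, counted from the separated molecules, by 4.0 kcal/mol.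

Next on the board is PBE0-D3(BJ)/def2-TZVP, and we ask the same two things of it. The calculation arrives at a 16.5 kcal/mol barrier at PBE0-D3(BJ)/def2-TZVP//B3LYP-D3(BJ)/def2-SVP in the gas phase, in electronic energy, above the separated molecules. Its figure for the step is a reaction energy of -30.1 kcal/mol at PBE0-D3(BJ)/def2-TZVP//B3LYP-D3(BJ)/def2-SVP in the gas phase, in electronic energy, between the separate, relaxed molecules of the two sides. In electronic energy in the gas phase, the change from B3LYP-D3(BJ)/def2-SVP to PBE0-D3(BJ)/def2-TZVP//B3LYP-D3(BJ)/def2-SVP moves the barrier, counted from the separated molecules, by 0.3 kcal/mol: the two values count as about the same.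

We write up one last level. What do we find for the climb there? We find a 24.3 kcal/mol barrier at B3LYP/6-31G(d)//B3LYP-D3(BJ)/def2-SVP in the gas phase, in electronic energy, above the separated molecules. The step as a whole now carries a reaction energy of -19.5 kcal/mol at B3LYP/6-31G(d)//B3LYP-D3(BJ)/def2-SVP in the gas phase, in electronic energy, between the separate, relaxed molecules of the two sides. In electronic energy in the gas phase, the change from B3LYP-D3(BJ)/def2-SVP to B3LYP/6-31G(d)//B3LYP-D3(BJ)/def2-SVP raises the barrier, counted from the separated molecules, by 8.1 kcal/mol.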